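`[CH2:8]=[S+:4][O-:7].C[C:2](C)=[CH:6]C(F)(F)F>>C[C:2]1(C)[CH2:8][S:4][O:7][C@@H:6]1C(F)(F)F`

`[CH2:8]=[S+:4][O-:7].C[C:2](C)=[CH:6]C(F)F>>C[C:2]1(C)[CH2:8][S:4][O:7][C@@H:6]1C(F)F`

The two reactions shown share their class: either one, taken from left to right as drawn, is a 1,3-dipolar cycloaddition of a sulfine (a thiocarbonyl oxide) to an alkene.

The trifluoromethyl member and the difluoromethyl member start from the same sulfine: its methylene carbon C8 is doubly bonded to S4, which bears a formal positive charge and is singly bonded to O7, which bears a formal negative charge. The second molecule on the left-hand side of each member is an alkene, with two methyl groups on C2 and, on C6, one hydrogen and the group that varies. The right-hand side of each member is one neutral molecule, a five-membered ring running through C2, C8, S4, O7 and C6. That ring has two bonds absent from the left-hand side: C8-C2 joins the methylene carbon of the sulfine to the alkene carbon bearing the methyl groups, and O7-C6 joins the sulfine oxygen to the other alkene carbon. C8-S4 drops to a single bond, and C2-C6 drops to a single bond. The two formal charges are gone. The trifluoromethyl member carries a trifluoromethyl group on C6, and the difluoromethyl member carries a difluoromethyl group there, with a hydrogen in place of one fluorine. On both sides this group sits directly on C6, an atom whose bonds change: on the left-hand side an alkene carbon, on the right-hand side a ring carbon bonded to O7 and C2.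

Right-hand side less left-hand side, taken between the separate, relaxed molecules of the two sides: that is either member's reaction energy; the structures of reactants and products were optimised once, at B3LYP-D3(BJ)/def2-SVP, and both levels use them; only the level changes; the reaction energies stay electronic and in the gas phase; reaction energies are ranked with their signs, the more negative being the lower, and not ranked at 1.0 kcal/mol or less apart. The trifluoromethyl member has a reaction energy of -34.8 kcal/mol at B3LYP/def2-SVP, the difluoromethyl member one of -37.2 kcal/mol; the two differ by 2.4 kcal/mol, with the difluoromethyl member the lower. Taken at B3LYP-D3(BJ)/def2-SVP, the reaction energy is -43.3 kcal/mol in the trifluoromethyl member's case and -45.7 kcal/mol in the difluoromethyl member's; the two differ by 2.4 kcal/mol, with the difluoromethyl member the lower. Subtracting the trifluoromethyl member's reaction energy from the difluoromethyl member's gives the energy of a formal exchange: the difluoromethyl member's reaction forwards, the trifluoromethyl member's backwards. As the level changes, the trifluoromethyl member's reaction energy shifts by -8.5 kcal/mol, the difluoromethyl member's by -8.5 kcal/mol: the difference stays at -2.4 kcal/mol, the same to the tenth. In this class, where 495 pairs of 378 reactions are counted, this change of level shifts a reaction energy by 9.3 kcal/mol and the difference within a pair by 0.5 kcal/mol, median sizes; in eight pairs out of ten the difference changes by at most 1.2 kcal/mol; ranking is possible at B3LYP/def2-SVP for 386 pairs: at B3LYP-D3(BJ)/def2-SVP the ranking comes out the same in 357, opposite in none, too close to call in 29; the pairs counted for the class include this pair. Given a further pair from this class, take the difference at B3LYP-D3(BJ)/def2-SVP to be its value at B3LYP/def2-SVP: within 1.2 kcal/mol of that value eight times out of ten; the ranking is kept in 357 of 386 ranked pairs; single reaction energies are shifted at least twice as much, 9.3 kcal/mol against 0.5 kcal/mol in the median; the 1.2 kcal/mol reflects how the differences scatter, not how accurate either level is. In this pair the difference is the same to the tenth at both settings, within the rule's 1.2 kcal/mol; at B3LYP/def2-SVP as at B3LYP-D3(BJ)/def2-SVP, the lower reaction energy belongs to the difluoromethyl member.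

How often such an estimate holds was counted on some computed cases of the class; for further cases it may hold less often.

The def2-SVP basis is too small for the bonds of oxidised sulfur. The reaction energies are better taken from ωB97M-V/def2-TZVP, which on the same geometries gives -33.4 kcal/mol for the trifluoromethyl member and -35.6 kcal/mol for the difluoromethyl member.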